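`CC(C)[C@@:5]1(C)[CH:9]=[CH:7][O:4]1`

Notes to self on one small ring, and on what "the barrier" means for it. C5 bears a methyl group and an isopropyl group and has no hydrogen. Its ring neighbours are O4 and C9. C9 and C7 each carry one hydrogen, and O4 links C7 back to C5. The reactant holds a four-membered ring of three carbons and one oxygen. The full step: `CC(C)[C@@:5]1(C)[CH:9]=[CH:7][O:4]1>>CC(C)/[C:5](C)=[CH:9]/[CH:7]=[O:4]`. Reading across, O4-C5 breaks, O4-C7 rises to a double bond, C9-C5 rises to a double bond, and C7-C9 drops to a single bond. The product has no ring left, and its methyl and isopropyl groups stay on C5, which is now a doubly bonded carbon. The step drawn here, read from left to right, is a four-electron ring opening of a 2H-oxete.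

What is open? How high is the barrier of this one saddle point? What becomes of that number when the kind of energy changes? What becomes of it when the level changes and the geometries stay put? And where does the product end up?

Convention first: the level is ωB97M-V/def2-TZVP//B3LYP-D3(BJ)/def2-SVP in the gas phase and the energies are given in electronic energy, unless something else is named; a barrier is counted from the reactant at its lowest located minimum. The calculation gives a barrier in electronic energy above the reactant at its lowest located minimum at ωB97M-V/def2-TZVP//B3LYP-D3(BJ)/def2-SVP in the gas phase that comes to 27.6 kcal/mol.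

Now the kinds of energy, one at a time. Zero-point energy is the vibrational energy that a molecule holds even in its vibrational ground state. With that term included, the saddle point has a barrier in electronic energy with zero-point energy above the reactant at its lowest located minimum at ωB97M-V/def2-TZVP//B3LYP-D3(BJ)/def2-SVP in the gas phase that comes to 26.0 kcal/mol. Enthalpy comes next, with a barrier in enthalpy above the reactant at its lowest located minimum at ωB97M-V/def2-TZVP//B3LYP-D3(BJ)/def2-SVP in the gas phase that comes to 26.0 kcal/mol. The harmonic free energy brings a barrier in free energy (harmonic, 1 atm) above the reactant at its lowest located minimum at ωB97M-V/def2-TZVP//B3LYP-D3(BJ)/def2-SVP in the gas phase that comes to 25.6 kcal/mol. Moving to the other standard state, I note a barrier in free energy (harmonic, 1 M) above the reactant at its lowest located minimum at ωB97M-V/def2-TZVP//B3LYP-D3(BJ)/def2-SVP in the gas phase that comes to 25.6 kcal/mol. Treating the low modes after Grimme gives a barrier in free energy (low modes after Grimme, 1 atm) above the reactant at its lowest located minimum at ωB97M-V/def2-TZVP//B3LYP-D3(BJ)/def2-SVP in the gas phase that comes to 25.8 kcal/mol. The same treatment at the other standard state gives a barrier in free energy (low modes after Grimme, 1 M) above the reactant at its lowest located minimum at ωB97M-V/def2-TZVP//B3LYP-D3(BJ)/def2-SVP in the gas phase that comes to 25.8 kcal/mol.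

Next the levels, all on one set of structures. With the saddle point and the minima on both sides kept as optimised at B3LYP-D3(BJ)/def2-SVP, the barrier in electronic energy above the reactant at its lowest located minimum in the gas phase comes to 23.9 kcal/mol at B3LYP-D3(BJ)/def2-SVP, 21.7 kcal/mol at B3LYP-D3(BJ)/def2-TZVP, 30.1 kcal/mol at M06-2X/6-311+G(d,p), 31.6 kcal/mol at M06-2X/6-31G(d) and 27.6 kcal/mol at ωB97M-V/def2-TZVP. Each level can also be held against the one that made the geometries. First, set against B3LYP-D3(BJ)/def2-SVP, B3LYP-D3(BJ)/def2-TZVP//B3LYP-D3(BJ)/def2-SVP lowers the barrier, counted from the reactant at its lowest located minimum, by 2.2 kcal/mol, both in electronic energy in the gas phase. Next, set against B3LYP-D3(BJ)/def2-SVP, M06-2X/6-311+G(d,p)//B3LYP-D3(BJ)/def2-SVP raises the barrier, counted from the reactant at its lowest located minimum, by 6.2 kcal/mol, both in electronic energy in the gas phase. And third, set against B3LYP-D3(BJ)/def2-SVP, M06-2X/6-31G(d)//B3LYP-D3(BJ)/def2-SVP raises the barrier, counted from the reactant at its lowest located minimum, by 7.7 kcal/mol, both in electronic energy in the gas phase.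

Last, the end of the path. The step shows a -26.2 kcal/mol reaction energy in electronic energy between the minima at the two ends of the path at B3LYP-D3(BJ)/def2-SVP in the gas phase. It also shows a -21.0 kcal/mol reaction energy in electronic energy between the minima at the two ends of the path at ωB97M-V/def2-TZVP//B3LYP-D3(BJ)/def2-SVP in the gas phase.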